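`COCc1cccc([C:4]#[N+:9][S-:3])c1.Br[C:7]#[CH:5]>>COCc1cccc(-[c:4]2[n:9][s:3][cH:5][c:7]2Br)c1`

`CCC(=O)c1cccc([C:4]#[N+:9][S-:3])c1.Br[C:7]#[CH:5]>>CCC(=O)c1cccc(-[c:4]2[n:9][s:3][cH:5][c:7]2Br)c1`

Each of the two reactions drawn here, read from left to right, is a 1,3-dipolar cycloaddition of a nitrile sulfide to an alkyne.

The single change between the two structures lies in one substituent on the benzene ring. The methoxymethyl member carries a methoxymethyl group there, a methylene carbon bound to the ring and to a methoxy oxygen. The propanoyl member carries a propanoyl group, a ketone carbonyl bound to the ring and to an ethyl chain. In each member this group stands meta to the ring carbon that bears C4. It sits further off from the reacting atoms: on no atom that acquires a bond, and on no neighbour of such an atom. The other substituent on the ring is the same in both members, a nitrile sulfide in which C4 is triple-bonded to N9. N9 carries the formal positive charge and is bonded to S3, which carries the formal negative charge. The partner of both is bromoethyne, with bromine on C7, hydrogen on C5 and a triple bond between these two carbons. Two bonds form, C4-C7 and S3-C5, and no bond breaks as drawn. C4-N9 drops to a double bond, and so does C7-C5. Each product is an isothiazole, a five-membered ring of sulfur, nitrogen and three carbons. In that ring, C4 bears the substituted benzene ring, C7 the bromine and C5 the hydrogen.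

Both kinds of energy are computed on one set of geometries, optimised at B3LYP-D3(BJ)/def2-SVP, with the harmonic frequencies from there; two barriers that lie 1.0 kcal/mol or less apart count as too close to call; the two barriers have the same kind of zero: the separated molecules; the level and the medium stay the same throughout: B3LYP-D3(BJ)/def2-SVP, in the gas phase; zero-point-corrected means that the zero-point energy of the harmonic vibrations is added to the electronic energy.

In electronic energy one finds a barrier of 7.2 kcal/mol for the methoxymethyl member and of 9.1 kcal/mol for the propanoyl member: the two lie 1.9 kcal/mol apart, and the methoxymethyl member has the lower barrier.

The methoxymethyl member's barrier stands at 7.5 kcal/mol and the propanoyl member's at 9.5 kcal/mol in the zero-point-corrected energy: the methoxymethyl member has the lower barrier, by 2.0 kcal/mol.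

With the change of the kind of energy the methoxymethyl member's barrier moves by +0.3 kcal/mol and the propanoyl member's by +0.4 kcal/mol; the gap between the two, counted as the propanoyl member's barrier less the methoxymethyl member's, changes from +1.9 kcal/mol to +2.0 kcal/mol, by 0.1 kcal/mol.

Among 343 counted pairs that 273 reactions of the class form, the same change of the kind of energy moves a barrier by 0.5 kcal/mol in the median and a pair's gap by 0.1 kcal/mol, sizes without sign; eight of ten gaps move by 0.3 kcal/mol or less; of the 116 pairs whose gap is called in electronic energy, the order in the zero-point-corrected energy is the same in 112, the reverse in none and too close to call in 4; this pair is one of those counted.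

As for a further pair of this class, the gap in the zero-point-corrected energy is estimated as the gap in electronic energy, plus or minus 0.3 kcal/mol in eight cases of ten; a single barrier is another matter: its median move, 0.5 kcal/mol, is at least twice the gap's, 0.1 kcal/mol; these numbers leave aside how near the harmonic treatment comes to the truth.

This pair's own move of the gap, 0.1 kcal/mol, lies within the 0.3 kcal/mol that covers eight cases of ten; the methoxymethyl member has the lower barrier in electronic energy and in the zero-point-corrected energy alike: the order holds.

How often such an estimate holds was counted on some computed cases of the class; for further cases it may hold less often.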